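In `O=C(C(F)(F)F)[C:9]#[N+:3][S-:2].C/[CH:7]=[N:1]/c1ccccc1>>C[C@@H:7]1[C:9](C(=O)C(F)(F)F)=[N:3][S:2][N:1]1c1ccccc1`, the bonds that have to be made are C9-C7 and S2-N1, and none has to be broken outright.

The step drawn here, read from left to right, is a 1,3-dipolar cycloaddition of a nitrile sulfide to an imine. This way round is one of two ways in which these two partners could add; calculation alone does not settle which way such partners take in an experiment.

The nitrile sulfide `O=C([C:9]#[N+:3][S-:2])C(F)(F)F` contains the three-atom chain C9, N3, S2. C9 is triply bonded to N3, N3 carries a formal positive charge, and the terminal atom S2 carries a formal negative charge. The remaining bond of C9 goes to the carbonyl carbon of a trifluoroacetyl group. The imine `C/[CH:7]=[N:1]/c1ccccc1` has its double bond between C7 and N1. C7 bears a methyl group and a hydrogen, and N1 bears a phenyl ring.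

The product `C[C@@H:7]1[C:9](C(=O)C(F)(F)F)=[N:3][S:2][N:1]1c1ccccc1` is an uncharged five-membered ring, and its members run C7, C9, N3, S2, N1. The ring holds two carbons, two nitrogens and one sulfur. The new bond C9-C7 joins the carbon bearing the trifluoroacetyl group to the carbon bearing the methyl group. The new bond S2-N1 joins the sulfur to the nitrogen bearing the phenyl ring. C9-N3 is drawn as a double bond in the ring, and C7-N1 drops to a single bond. N3 and S2 carry no formal charge on this side. S2 has two neighbours, N3 and N1. C7 now has four different substituents, namely methyl, hydrogen, C9 and N1, and the drawing gives this stereocentre one configuration.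

All energies are electronic energies in the gas phase; a reaction energy is the difference between the separate, relaxed molecules of the two sides; the geometries come from B3LYP-D3(BJ)/def2-SVP and stay the same at both levels. The reaction energy of this step is -37.6 kcal/mol at M06-2X/def2-TZVP, -42.5 kcal/mol at ωB97M-V/def2-TZVP: the reaction energy shifts by -4.9 kcal/mol. For this class (71 counted steps), the shift has a median of -4.5 kcal/mol, eight of ten from -5.2 kcal/mol to -3.7 kcal/mol; not among those counted, this step lies inside that span. For a further step of this class, take 4.5 kcal/mol off the value at M06-2X/def2-TZVP, and the result estimates that step's reaction energy at ωB97M-V/def2-TZVP, allowing 0.8 kcal/mol, that span's farthest reach from its median; such a margin covers the move from one level to the other and says nothing of the error left at the second. This step by the rule: -37.6 kcal/mol less 4.5 kcal/mol comes to -42.1 kcal/mol, against -42.5 kcal/mol at ωB97M-V/def2-TZVP; the two values lie 0.4 kcal/mol apart, inside the margin; taken over unchanged, the value at M06-2X/def2-TZVP would lie 4.9 kcal/mol from the one at ωB97M-V/def2-TZVP.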